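Student: What does this step do? `CCOC(=O)c1sc2nc(CCSc3nc4ccccc4n3CC)[nH:4][c:8](=[O:6])c2c1C.[OH2:9]>>CCOC(=O)c1sc2nc(CCSc3nc4ccccc4n3CC)[n:4][c:8]([OH:6])c2c1C.[OH2:9]`

Tutor: At the transition state, which new bond to hydrogen is the shorter, O6-H9 or H4-O9? Let us read the drawing carefully before we answer that. The drawing shows a proton shift from a nitrogen to the oxygen of the carbonyl group beside it, with water carrying the proton.

In the reactant, N4 carries H4 and stands in a six-membered ring, bonded to C8. C8 carries O6 as its carbonyl oxygen. The water brings O9, with H9 bonded to it. In the products, the former H4 is bonded to O9, the former H9 is bonded to O6, and N4 has lost its hydrogen. So O6-H9 and H4-O9 form, N4-H4 and H9-O9 break, and C8-O6 falls to a single bond. Look at the neighbours too. The other ring partner of N4 is the carbon bearing the chain that runs to a sulfur atom, and the other ring partner of C8 is a carbon shared with the five-membered ring containing sulfur.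

Now to the transition state and your opening question. H4-O9 in the transition state, 1.25 Å, is longer than O6-H9, 1.17 Å. And the bonds that break? The computation yields N4-H4 at 1.02 Å at the reactant end of the path, with H9-O9 measuring 0.98 Å at the start of the path. Against these stand N4-H4 measuring 1.26 Å at the saddle point and H9-O9 measuring 1.26 Å at the saddle point.

Lengths are one measure, and bond orders are another. Here the bond orders are Wiberg's, taken from GFN2-xTB. For the bonds that form, the saddle point structure gives an O6-H9 bond order of 0.46 at the saddle and an H4-O9 bond order of 0.43. For the bonds that break, we find an N4-H4 bond order of 0.44 and an H9-O9 bond order of 0.38. And what of the carbonyl bond? Its figure is a C8-O6 bond order of 1.34.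

What is the barrier, and where do the products lie? For these energies, barriers count from the complex of both partners, as gas-phase free energy (low modes after Grimme, 1 atm and 298 K). Both geometries and energies were obtained with a neural network potential, OrbMol v2. The potential aims to copy ωB97M-V/def2-TZVPD. A small network trained on related steps at the potential's target DFT level corrected the electronic energies. The climb comes out as an activation barrier of 14.2 kcal/mol. The step closes with an energy change of 5.0 kcal/mol from start to end of the path, the products lying together as one complex. Just one starting conformer and arrangement of the partners was followed. Thermal terms stem from the potential without the correction.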